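How much does the barrier of this step depend on the kind of calculation, and what do I allow for on a next step like it?

Let us begin with the step as drawn: `C[CH:5](C)[CH2:6][C@@H:7](C)[O:2]O>>C[CH:7]=[CH2:6].C[CH:5](C)[O:2]O`. A class here gathers steps in which the same bonds change; in this step a carbon-oxygen bond forms, a carbon-carbon bond breaks, a carbon-oxygen bond breaks and a carbon-carbon single bond becomes a double bond; its fellow members are steps that start from one molecule, from two public data sets, recomputed here. For the class it counts which bonds change and which of them share an atom, nothing else in the molecule; no member has more than 10 non-hydrogen atoms.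

Now look at what sits on the reacting atoms of the reactant, a hydroperoxide on a branched carbon chain. C7 is a stereocentre and carries a methyl group, one hydrogen and the oxygen O2. O2 in turn bears the hydroxyl group of the hydroperoxide. C6 is a methylene carbon with two hydrogens, and it links C7 to C5. C5 is a branching carbon with two methyl groups and one hydrogen. In the step, C5-C6 breaks and C7-O2 breaks. C5-O2 is the new single bond, found in isopropyl hydroperoxide `C[CH:5](C)[O:2]O`, where C5 now bears the hydroperoxy group beside its two methyl groups and its hydrogen. C7-C6 rises to a double bond, found in propene `[CH2:6]=[CH:7]C`, where C6 is the methylene end and C7 bears the methyl group. At the saddle point, C5, C6, C7 and O2 form a ring of four atoms.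

Geometries from B3LYP-D3(BJ)/def2-SVP; on them electronic energies in the gas phase, barriers from the minimum at the reactant end of the path. This step's barrier reads 89.7 kcal/mol at B3LYP-D3(BJ)/def2-SVP and 98.0 kcal/mol at ωB97M-V/def2-TZVP, a move by +8.3 kcal/mol. Of its class 343 steps are computed alike: for them that move has a median of +3.6 kcal/mol, and eight of ten lie between +0.9 kcal/mol and +6.6 kcal/mol: this step lies over the upper end of that span. For a next step of this class computed alike, add the class's median to its barrier at B3LYP-D3(BJ)/def2-SVP and allow 3.0 kcal/mol either way for the barrier at ωB97M-V/def2-TZVP: in the class itself that held for eight of ten or more of the steps. If nothing is added, this step's barrier at B3LYP-D3(BJ)/def2-SVP is 8.3 kcal/mol off the one at ωB97M-V/def2-TZVP; the sum with the median, 93.3 kcal/mol, is 4.7 kcal/mol off, outside the allowance. The 343 steps counted include this step.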